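The substituents on the reacting atoms can be read directly from the drawing, `COC[CH2:7][OH:8].C/[N:9]=[CH:5]/c1ccco1>>COC[CH:7]=[O:8].C[NH:9][CH2:5]c1ccco1`. In the alcohol, C7 carries O8 and H7, O8 carries H8, and the carbon next to C7 bears a methoxy group. In the imine, N9 carries a methyl group and C5 carries a furan ring, joined through a ring carbon. H7 passes from C7 to C5, and H8 passes from O8 to N9. Two bonds form, H7-C5 and H8-N9, and two break, H7-C7 and O8-H8. C7-O8 rises to a double bond, and C5-N9 drops to a single bond.

As drawn, from left to right, this step is an uncatalysed transfer of two hydrogens from an alcohol to an imine.

The saddle point of this step and the minima on both sides were optimised at B3LYP-D3(BJ)/def2-SVP, and each of the other levels discussed here is a single point on those structures. How high does the saddle point lie? What separates the two sides of the step? And how far apart do the answers of these levels lie? The discussion concerns this one saddle point and these levels alone.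

The level is B3LYP-D3(BJ)/def2-SVP in the gas phase, the energies are given in electronic energy and a barrier is counted from the separated molecules, unless something else is named. The step carries a barrier of 22.6 kcal/mol in electronic energy above the separated molecules at B3LYP-D3(BJ)/def2-SVP in the gas phase. Its two sides are separated by a reaction energy of 2.1 kcal/mol in electronic energy between the separate, relaxed molecules of the two sides at B3LYP-D3(BJ)/def2-SVP in the gas phase.

The first single point keeps the basis set of the optimisation and yields a barrier of 30.2 kcal/mol in electronic energy above the separated molecules at B3LYP/def2-SVP//B3LYP-D3(BJ)/def2-SVP in the gas phase. The balance between the two sides of the step is then a reaction energy of 3.4 kcal/mol in electronic energy between the separate, relaxed molecules of the two sides at B3LYP/def2-SVP//B3LYP-D3(BJ)/def2-SVP in the gas phase. Set against B3LYP-D3(BJ)/def2-SVP, B3LYP/def2-SVP//B3LYP-D3(BJ)/def2-SVP raises the barrier, counted from the separated molecules, by 7.6 kcal/mol; both barriers are in electronic energy in the gas phase.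

What does a second functional give with that basis set kept? The calculation gives a barrier of 26.4 kcal/mol in electronic energy above the separated molecules at ωB97X-D/def2-SVP//B3LYP-D3(BJ)/def2-SVP in the gas phase. For the two sides, this single point has a reaction energy of 0.0 kcal/mol in electronic energy between the separate, relaxed molecules of the two sides at ωB97X-D/def2-SVP//B3LYP-D3(BJ)/def2-SVP in the gas phase. Set against B3LYP-D3(BJ)/def2-SVP, ωB97X-D/def2-SVP//B3LYP-D3(BJ)/def2-SVP raises the barrier, counted from the separated molecules, by 3.8 kcal/mol; both barriers are in electronic energy in the gas phase.

The next question is what a change of basis set brings with that second functional kept. This single point yields a barrier of 30.1 kcal/mol in electronic energy above the separated molecules at ωB97X-D/6-311+G(d,p)//B3LYP-D3(BJ)/def2-SVP in the gas phase. The two sides of the step stand apart by a reaction energy of 0.7 kcal/mol in electronic energy between the separate, relaxed molecules of the two sides at ωB97X-D/6-311+G(d,p)//B3LYP-D3(BJ)/def2-SVP in the gas phase. Set against B3LYP-D3(BJ)/def2-SVP, ωB97X-D/6-311+G(d,p)//B3LYP-D3(BJ)/def2-SVP raises the barrier, counted from the separated molecules, by 7.5 kcal/mol; both barriers are in electronic energy in the gas phase.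

There remains a third functional, paired with a third basis set. The step here carries a barrier of 32.6 kcal/mol in electronic energy above the separated molecules at ωB97M-V/def2-TZVP//B3LYP-D3(BJ)/def2-SVP in the gas phase. Its two sides are separated by a reaction energy of 1.2 kcal/mol in electronic energy between the separate, relaxed molecules of the two sides at ωB97M-V/def2-TZVP//B3LYP-D3(BJ)/def2-SVP in the gas phase. Set against B3LYP-D3(BJ)/def2-SVP, ωB97M-V/def2-TZVP//B3LYP-D3(BJ)/def2-SVP raises the barrier, counted from the separated molecules, by 10.0 kcal/mol; both barriers are in electronic energy in the gas phase.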